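`O=[C:7]([CH:3]=[N+:2]=[N-:6])[CH2:1]C1CC1>>[N:6]#[N:2].O=[C:7]=[CH:3][CH2:1]C1CC1`

`O=[C:7]([CH:3]=[N+:2]=[N-:6])[CH2:1]C1OCCO1>>[N:6]#[N:2].O=[C:7]=[CH:3][CH2:1]C1OCCO1`

As drawn, from left to right, either reaction is a Wolff rearrangement.

The single change between the two structures is the group on C1: a cyclopropyl ring in the cyclopropyl member, a 1,3-dioxolan-2-yl ring in the 1,3-dioxolan-2-yl member. The rest of the drawing is the same in both. Each reactant is a diazo ketone. Its carbonyl carbon C7 carries the oxygen and is bonded on one side to the diazo carbon C3, which bears one hydrogen and the N2-N6 unit, and on the other side to the methylene carbon C1. N2 has the formal positive charge and N6 the formal negative one. The cyclopropyl group is an all-carbon three-membered ring, attached through one ring carbon. The 1,3-dioxolan-2-yl group is a five-membered ring, attached through the carbon that stands between its two oxygens. In both reactions one bond forms and two break: C1-C3 forms, C1-C7 breaks and C3-N2 breaks. The C7-C3 bond rises to a double bond, and the N2-N6 bond to a triple bond. The changed group stands directly on C1, an atom that gains one bond and loses another. The products are dinitrogen, from N2 and N6, and a ketene, in each member still carrying its ring on C1.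

Both media use one set of geometries, optimised in the gas phase; a gap is called only where it is larger than 1.0 kcal/mol; the barriers are given in electronic energy, all of them at B3LYP-D3(BJ)/def2-SVP; for either member a barrier is the height above the reactant at its lowest located minimum. In the gas phase the barrier is 43.2 kcal/mol for the cyclopropyl member and 44.4 kcal/mol for the 1,3-dioxolan-2-yl member; the gap is 1.2 kcal/mol, and the lower barrier is the cyclopropyl member's. In a conductor-like polarizable continuum model of toluene the calculation gives 42.8 kcal/mol for the cyclopropyl member and 44.2 kcal/mol for the 1,3-dioxolan-2-yl member; between the two lies a gap of 1.4 kcal/mol, the cyclopropyl member being the lower. Set against the gas phase, the conductor-like model of toluene moves the cyclopropyl member's barrier by -0.4 kcal/mol and the 1,3-dioxolan-2-yl member's by -0.2 kcal/mol; taken as the 1,3-dioxolan-2-yl member's barrier less the cyclopropyl member's, the gap is +1.2 kcal/mol in the gas phase and +1.4 kcal/mol in the conductor-like model of toluene, a move of 0.2 kcal/mol. Taking the counted pairs of the class together, 65 pairs of 69 reactions, barriers move by 0.3 kcal/mol in the median, gaps by 0.2 kcal/mol, each taken without its sign; in eight of ten pairs the gap moves by 0.3 kcal/mol at most; of the 24 pairs whose gap is called in the gas phase, the order in the conductor-like model of toluene is the same in 23, the reverse in none and too close to call in 1; this pair is among those counted. For a further pair of this class, the gap in the conductor-like model of toluene is estimated as the gap in the gas phase, plus or minus 0.3 kcal/mol in eight cases of ten; against a gap's 0.2 kcal/mol, a barrier's own median move is 0.3 kcal/mol: more, but not twice as much; the 0.3 kcal/mol comes from the spread of the gaps' moves and says nothing of the error of the continuum model. This pair's gap moves by 0.2 kcal/mol, within the allowance of 0.3 kcal/mol; the cyclopropyl member has the lower barrier in the gas phase and in the conductor-like model of toluene alike: the order holds.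

How often such an estimate holds was counted on some computed cases of the class; for further cases it may hold less often.

With the geometries unchanged, a better level, ωB97M-V/def2-TZVP, gives gas-phase barriers of 33.2 kcal/mol for the cyclopropyl member and 32.4 kcal/mol for the 1,3-dioxolan-2-yl member. By those values the two barriers are too close to rank. In toluene, by the same solvent shifts as above, they become 32.8 kcal/mol for the cyclopropyl member and 32.2 kcal/mol for the 1,3-dioxolan-2-yl member, so there the two barriers are too close to rank.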